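Note to self, starting from the groups at the reacting atoms: in `CC(=O)[N-:7][N+:3](C)=[CH2:2]` an acetyl group sits on N7, a methyl group sits on N3, and C2 is a methylene end; in `CO[CH:5]=[CH2:4]` a methoxy group sits on C5, and C4 is a methylene end. The product side is `CO[C@@H:5]1[CH2:2][N:3](C)[N:7](C(C)=O)[CH2:4]1`.

As drawn, from left to right, this step is a 1,3-dipolar cycloaddition of an azomethine imine to an alkene.

On the left, the acetyl-bearing molecule is neutral overall with separated formal charges: minus on N7, plus on N3, with a double bond between N3 and C2. Its partner is methyl vinyl ether, whose double bond joins C5 and C4. On the right stands one molecule, a five-membered ring running C5, C2, N3, N7, C4, with both formal charges gone. Two bonds are new. C2-C5 forms, tying the methylene end of the charge-separated molecule to the carbon with the methoxy group. N7-C4 forms, tying the negatively charged nitrogen to the methylene end of the ether. C2-N3 drops to a single bond, and C5-C4 drops to a single bond. In the product, C5 carries one hydrogen and is a stereocentre, drawn with one configuration.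

Each reaction energy is taken between the separate, relaxed molecules of the two sides; the geometries come from B3LYP-D3(BJ)/def2-SVP and stay the same at both levels; the energies are electronic, in the gas phase.

From B3LYP-D3(BJ)/def2-SVP to ωB97M-V/def2-TZVP this step's reaction energy goes from -42.1 kcal/mol to -44.6 kcal/mol; the shift is -2.5 kcal/mol.

Among the 238 steps counted for this class, the median shift is -1.9 kcal/mol and eight of ten fall between -2.9 kcal/mol and -0.7 kcal/mol; among those counted, this step lies inside that span.

For a further step in this class, the reaction energy at ωB97M-V/def2-TZVP is estimated as the one at B3LYP-D3(BJ)/def2-SVP less 1.9 kcal/mol, usually to within 1.2 kcal/mol, as far as that span reaches from the median; what the margin covers is the shift's spread among the counted steps, not the error of either level.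

On this step: -42.1 kcal/mol less 1.9 kcal/mol gives -44.0 kcal/mol; the calculation at ωB97M-V/def2-TZVP has -44.6 kcal/mol; the difference, 0.6 kcal/mol, is inside the margin.

How often such an estimate holds was counted on some computed cases of the class; for further cases it may hold less often.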